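`CC(C)[C:1](=[CH2:8])[N-:2][N+:5]#[C:6]c1ccccc1`

The one bond to be made is C6-C8, and no bond has to be broken outright in `CC(C)[C:1](=[CH2:8])[N-:2][N+:5]#[C:6]c1ccccc1>>CC(C)[C:1]1=[N:2][N:5]=[C:6](c2ccccc2)[CH2:8]1`. The step drawn here, read from left to right, is a 1,5-electrocyclisation of an N-vinyl nitrile imine. The reactant is an open chain with two formal charges, negative on N2 and positive on N5. Its two nitrogens link two carbon units. On one side N2 is bonded to C1, which carries an isopropyl group and is doubly bonded to C8, a terminal methylene carbon. On the other side N5 is triply bonded to C6, which carries a phenyl group. The product is a five-membered ring made up of C1, N2, N5, C6 and C8, with no formal charge on any atom. C6-C8 is the new bond, and it closes that ring. C1-C8 drops to a single bond. N2-C1 rises to a double bond. The triple bond C6-N5 becomes a double bond. C8 is the only ring atom that bears hydrogen. The geometries come from B3LYP-D3(BJ)/def2-SVP and stay the same at both levels; by reaction energy is meant the difference between the reactant and the product, each at its lowest located minimum; the energies are electronic, in the gas phase. This step's reaction energy reads -45.0 kcal/mol at M06-2X/def2-TZVP and -51.3 kcal/mol at ωB97M-V/def2-TZVP, a shift of -6.3 kcal/mol. Within the class, over 133 counted steps, the median shift is -5.8 kcal/mol and eight of ten fall between -6.5 kcal/mol and -5.1 kcal/mol; among those counted, this step lies inside that span. As to a further step of the class, take 5.8 kcal/mol off the value at M06-2X/def2-TZVP, and the result estimates that step's reaction energy at ωB97M-V/def2-TZVP, give or take 0.7 kcal/mol (how far that span reaches from its median); such a margin covers the move from one level to the other and says nothing of the error left at the second. Worked on this step, -45.0 kcal/mol less 5.8 kcal/mol makes -50.8 kcal/mol; the value computed at ωB97M-V/def2-TZVP is -51.3 kcal/mol, a gap of 0.5 kcal/mol, inside the margin.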